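In `C[Si](C)(C)O/[CH:7]=[CH:9]/[O:4][CH2:8][C:2]#[CH:6]>>C[Si](C)(C)O[C@H:7]([CH:6]=[C:2]=[CH2:8])[CH:9]=[O:4]` one bond has to be made, C7-C6, and one has to be broken, O4-C8. Reading along the reactant, C7 carries the trimethylsilyloxy group and is double-bonded to C9. C9 carries O4, O4 is joined to the methylene carbon C8, C8 is joined to C2, and C2 is triple-bonded to the terminal carbon C6. The atoms C7, C9, O4, C8, C2 and C6 thus make up one open chain of six atoms. The new bond joins the two ends of this chain, and the broken bond lies at its middle, with three chain atoms on either side. Four further bonds change as drawn. C9-O4 rises to a double bond and becomes the aldehyde group of the product. C7-C9 drops to a single bond. C8-C2 rises to a double bond, and C2-C6 goes from a triple to a double bond. C8, C2 and C6 then form the allene, with C2 at its centre and C8 as its methylene end. C7 carries four different groups in the product: a hydrogen, the trimethylsilyloxy group, the aldehyde carbon C9 and the allene carbon C6. The trimethylsilyloxy group stands on C7 on both sides of the arrow, and every carbon of the chain keeps the hydrogens it has in the reactant. As drawn, from left to right, this step is a propargyl Claisen-type [3,3]-sigmatropic rearrangement to an allene. At the transition state the reacting atoms form a ring of six atoms.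

Three questions are open. How high is the barrier to this reorganisation? Where on the path does the transition state lie? And do C7-C6 and O4-C8 change together or one after the other?

The path is followed here through two distances, each with its bond order, and by bond order is meant the Wiberg bond order in the IAO basis. For the energies, unless something else is named, an energy here is an electronic energy at B3LYP-D3(BJ)/def2-SVP in the gas phase, and a barrier is counted from the minimum at the reactant end of the path. Where do the two pairs of atoms stand at a point on the climb, with C7 and C6 as the ends of the chain and O4 and C8 at its middle? At 27% of the stretch of the path in which the bonds change the electronic energy at B3LYP-D3(BJ)/def2-SVP in the gas phase is 20.5 kcal/mol above the minimum at the reactant end of the path, with C7-C6 at 2.38 Å (bond order 0.17), O4-C8 at 1.70 Å (0.67).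

The next place to look is the top of the barrier. The transition state comes at 38% of the stretch of the path in which the bonds change. The climb to this saddle point comes out as a 22.6 kcal/mol barrier in electronic energy above the minimum at the reactant end of the path at B3LYP-D3(BJ)/def2-SVP in the gas phase, and beside it stands a 28.6 kcal/mol barrier in electronic energy above the minimum at the reactant end of the path at ωB97M-V/def2-TZVP//B3LYP-D3(BJ)/def2-SVP in the gas phase. Judged by how far the bond changes have come, the transition state is early. The path runs in one stage.

What of the two bonds named at the outset? O4-C8 is further along than C7-C6 at the transition state. Over the whole stretch, O4-C8 reaches half of its change at 39% of the stretch of the path in which the bonds change, and C7-C6 reaches half of its change at 56% of that stretch.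

The same two distances and bond orders are read once more near the close of the stretch, on the far side of the saddle point. At 97% of the stretch of the path in which the bonds change the electronic energy at B3LYP-D3(BJ)/def2-SVP in the gas phase is 6.7 kcal/mol below the minimum at the reactant end of the path, with C7-C6 at 1.61 Å (bond order 0.89), O4-C8 at 2.44 Å (0.03). The point at 97% of that stretch is not the path's end: its energy stands 15.6 kcal/mol above the minimum at the product end of the path. For the step as drawn, the calculation gives a reaction energy in electronic energy between the minima at the two ends of the path at B3LYP-D3(BJ)/def2-SVP in the gas phase that comes to -22.3 kcal/mol.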